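`C=C[C:9]#[N+:3][O-:4].CC[C:1]#[C:7]C(=O)OC`

At the saddle point of this step the reacting atoms form a ring of five: C9, N3, O4, C1 and C7. The reaction as drawn is `C=C[C:9]#[N+:3][O-:4].CC[C:1]#[C:7]C(=O)OC>>C=C[c:9]1[n:3][o:4][c:1](CC)[c:7]1C(=O)OC`. The step drawn here, read from left to right, is a 1,3-dipolar cycloaddition of a nitrile oxide to an alkyne.

What does each molecule bring to those five atoms? One molecule is `C=C[C:9]#[N+:3][O-:4]`, a chain of C9, N3 and O4. C9 is joined to N3 by a triple bond, and N3 is joined to O4 by a single bond. N3 carries a formal positive charge and O4 a formal negative charge, so the molecule as a whole is neutral. The remaining bond at C9 leads to a vinyl group, whose two carbons carry no labels.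

The other molecule is `CC[C:1]#[C:7]C(=O)OC`. Its two reacting atoms, C1 and C7, are joined by a triple bond. C1 bears an ethyl group, and C7 bears a methyl ester group through the carbonyl carbon of the ester.

Which new bonds appear, and between which atoms? Two bonds form. C9-C7 is a new bond from the carbon of the chain to the carbon that bears the ester group. O4-C1 is a new bond from the oxygen of the chain to the carbon that bears the ethyl group.

What becomes of the multiple bonds? C9-N3, a triple bond as drawn in the reactant, drops to a double bond. C7-C1, also a triple bond as drawn in the reactant, drops to a double bond. N3 and O4 remain bonded to each other.

What is new in the product? It holds a new ring of five atoms, in the sequence C9, N3, O4, C1, C7, and it is drawn with no formal charges. On this ring C9 bears the vinyl group, C7 the methyl ester group and C1 the ethyl group, while N3 and O4 bear no substituent.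

Counted from the separated molecules; in this class two molecules meet at the saddle point; all at B3LYP-D3(BJ)/def2-SVP, geometries and harmonic frequencies too, as ideal gases at 298.15 K and 1 atm each. Added here are the changes in zero-point energy and thermal enthalpy and the entropy term, which is minus the temperature times the change in entropy. 8.0 kcal/mol in electronic energy, 22.0 kcal/mol in free energy: a correction of +14.0 kcal/mol. By itself the entropy term is +13.7 kcal/mol: two molecules that moved freely are one unit at the saddle point, and that motion is now vibration. Four in five of 118 counted reactions of the class show a correction from +11.8 kcal/mol to +15.2 kcal/mol, median +13.4 kcal/mol; here it lies inside that range. Among these reactions a correction of +13.4 kcal/mol brought the electronic barrier to the one in free energy, within a margin of 1.8 kcal/mol, in at least four cases in five. This reaction's own sum, 21.4 kcal/mol, misses the computed 22.0 kcal/mol by 0.6 kcal/mol: inside the margin.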